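`CC(C)(C)[N+:9](=[CH2:4])[O-:1].C[C:8]#[CH:2]>>CC(C)(C)[N:9]1[CH2:4][C:8](C)=[CH:2][O:1]1`

`CC(C)(C)[N+:9](=[CH2:4])[O-:1].Br[C:8]#[CH:2]>>CC(C)(C)[N:9]1[CH2:4][C:8](Br)=[CH:2][O:1]1`

The two reactions drawn here belong to one class: read from left to right, each is a 1,3-dipolar cycloaddition of a nitrone to an alkyne.

The single change between the two structures is the group on C8: a methyl group in the methyl member, a bromine atom in the bromo member. The nitrone is the same molecule in both reactions. Its nitrogen N9 carries a tert-butyl group, a double bond to the methylene carbon C4 and a single bond to the oxygen O1; N9 bears a formal positive charge and O1 a formal negative charge. The alkyne is propyne in the methyl member and bromoethyne in the bromo member, and in each a triple bond joins C8 to the terminal carbon C2, which bears a hydrogen. Two bonds form in both reactions: C4-C8 links the methylene end of the nitrone to the alkyne carbon that bears the group, and O1-C2 links the nitrone oxygen to the terminal alkyne carbon. No bond breaks outright; C4-N9 drops to a single bond, and C8-C2 drops to a double bond. The changed group therefore stands directly on a reacting atom. Each product is a neutral five-membered ring running through O1, N9, C4, C8 and C2, with its one ring double bond between C8 and C2.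

For either member a barrier is the height above the separated molecules; each structure is optimised at B3LYP-D3(BJ)/def2-SVP, and the harmonic frequencies are computed on it at the same level; the level B3LYP-D3(BJ)/def2-SVP and the gas phase apply to every barrier here; two barriers that lie 1.0 kcal/mol or less apart count as too close to call; a free energy here means 298.15 K and an ideal gas at 1 atm for every molecule; from two separated molecules a barrier in free energy also counts the free motion that is lost when the two move as one at the saddle point, which the electronic energy leaves out.

In electronic energy the barrier is 11.3 kcal/mol for the methyl member and 7.0 kcal/mol for the bromo member: the bromo member has the lower barrier, by 4.3 kcal/mol.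

In free energy the calculation gives 23.9 kcal/mol for the methyl member and 19.0 kcal/mol for the bromo member: the bromo member has the lower barrier, by 4.9 kcal/mol.

The methyl member's barrier moves by +12.6 kcal/mol from electronic energy to free energy, the bromo member's by +12.0 kcal/mol; with its sign, as the bromo member's barrier less the methyl member's, the gap reads -4.3 kcal/mol and then -4.9 kcal/mol: a move of 0.6 kcal/mol.

Over 332 counted pairs, made of 337 reactions of this class, the same change of the kind of energy moves a barrier by 13.5 kcal/mol in the median and a pair's gap by 0.4 kcal/mol, sizes without sign; eight of ten gaps move by 0.9 kcal/mol or less; of the 222 pairs whose gap is called in electronic energy, the order in free energy is the same in 196, the reverse in none and too close to call in 26; this pair is one of those counted.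

With a further pair of the class in view, the gap in free energy is estimated as the gap in electronic energy, plus or minus 0.9 kcal/mol in eight cases of ten; the barriers themselves move at least twice as far: 13.5 kcal/mol in the median against 0.4 kcal/mol; none of these numbers says how accurate the harmonic treatment is.

With 0.6 kcal/mol, the move of this pair's gap lies within the allowance of 0.9 kcal/mol; the bromo member has the lower barrier in electronic energy and in free energy alike: the order holds.

How often such an estimate holds was counted on some computed cases of the class; for further cases it may hold less often.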